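Question: how high is the barrier of the ring closure `[CH:6]#[N+:2][NH-:8].C/[CH:5]=[CH:1]/C#N>>C[C@@H:5]1[CH:6]=[N:2][NH:8][C@H:1]1C#N`, and what does that number depend on?

Start from the drawn structures. In `[CH:6]#[N+:2][NH-:8]` the end atoms C6 and N8 each carry only hydrogen, and the middle atom N2 bears the formal positive charge against the negative one on N8. In `C/[CH:5]=[CH:1]/C#N` a cyano group sits on C1 and a methyl group on C5. C6-C5 forms and N8-C1 forms, so the product `C[C@@H:5]1[CH:6]=[N:2][NH:8][C@H:1]1C#N` holds a ring of five atoms, and C5-C1 drops to a single bond while C6-N2 drops from a triple to a double bond.

The forecaster reasoned that a dipole without substituents on either end is reactive and hardly stabilised. It reasoned that the cyano group pulls the empty orbital of the alkene down, so that the filled orbital of the dipole should be its main partner. The forecaster judged that the methyl group on C5 would add somewhat to the climb. For the reaction energy the forecaster argued that two pi bonds are traded for two sigma bonds, that the charge separation is given up, and that the new ring should be relaxed.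

A convention comes before any number: energies are given in electronic energy at ωB97M-V/def2-TZVP//B3LYP-D3(BJ)/def2-SVP in the gas phase, unless something else is named, and a barrier is counted from the separated molecules. For the saddle point the calculation finds a 6.1 kcal/mol barrier in electronic energy above the separated molecules at ωB97M-V/def2-TZVP//B3LYP-D3(BJ)/def2-SVP in the gas phase. On the height of the climb, the blind forecast of 9.0 kcal/mol for the barrier in electronic energy above the separated molecules at ωB97M-V/def2-TZVP//B3LYP-D3(BJ)/def2-SVP in the gas phase came out 2.9 kcal/mol too high. The products lie at a reaction energy in electronic energy between the separate, relaxed molecules of the two sides at ωB97M-V/def2-TZVP//B3LYP-D3(BJ)/def2-SVP in the gas phase that comes to -63.2 kcal/mol. The blind forecast of -52.0 kcal/mol for the reaction energy in electronic energy between the separate, relaxed molecules of the two sides at ωB97M-V/def2-TZVP//B3LYP-D3(BJ)/def2-SVP in the gas phase came out 11.2 kcal/mol too high.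

Now the same saddle point in other kinds of energy. With the vibrational ground level counted, going from electronic energy to electronic energy with zero-point energy at B3LYP-D3(BJ)/def2-SVP in the gas phase raises the barrier, counted from the separated molecules, by 1.6 kcal/mol. The thermal step gives a 6.9 kcal/mol barrier in enthalpy above the separated molecules at ωB97M-V/def2-TZVP//B3LYP-D3(BJ)/def2-SVP in the gas phase. Next, going from electronic energy to free energy (harmonic, 1 atm) at B3LYP-D3(BJ)/def2-SVP in the gas phase raises the barrier, counted from the separated molecules, by 13.1 kcal/mol, and the result is a 19.2 kcal/mol barrier in free energy (harmonic, 1 atm) above the separated molecules at ωB97M-V/def2-TZVP//B3LYP-D3(BJ)/def2-SVP in the gas phase.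

The treatment of low modes after Grimme places the entropy of each vibration between that of a harmonic oscillator and that of a free rotor, closer to the rotor the softer the vibration, while zero-point energy and enthalpy stay harmonic. Handled this way, the step has a 19.4 kcal/mol barrier in free energy (low modes after Grimme, 1 atm) above the separated molecules at ωB97M-V/def2-TZVP//B3LYP-D3(BJ)/def2-SVP in the gas phase. Changing the standard state as well leaves a 17.5 kcal/mol barrier in free energy (low modes after Grimme, 1 M) above the separated molecules at ωB97M-V/def2-TZVP//B3LYP-D3(BJ)/def2-SVP in the gas phase.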